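`Clc1ccc(-c2cccc[n:4]2)cc1.[CH2:6]1[O:2][O:8]1`

The bonds to account for are N4-O2, which forms, and O2-O8 and O2-C6, which both break, in the step `Clc1ccc(-c2cccc[n:4]2)cc1.[CH2:6]1[O:2][O:8]1>>Clc1ccc(-c2cccc[n+:4]2[O-:2])cc1.[CH2:6]=[O:8]`. The step drawn here, read from left to right, is an oxidation of a pyridine at nitrogen to its N-oxide by a dioxirane. The dioxirane `[CH2:6]1[O:2][O:8]1` is a three-membered ring of one carbon and two oxygens. The pyridine `Clc1ccc(-c2cccc[n:4]2)cc1` has a six-membered ring with one nitrogen, and the carbon next to that nitrogen carries a chlorophenyl group, with the chlorine opposite the link. On the left, O2 holds two bonds in its ring, one to O8 and one to C6, and N4 holds no oxygen at all. On the right, O2 stands on N4 in `[O-:2][n+:4]1ccccc1-c1ccc(Cl)cc1`, with a formal negative charge on O2 and a formal positive charge on N4. C6 and O8 stay bonded in `[CH2:6]=[O:8]`, where O8-C6 rises to a double bond. The chlorophenyl group and the chlorine stand in `[O-:2][n+:4]1ccccc1-c1ccc(Cl)cc1` as they stood in `Clc1ccc(-c2cccc[n:4]2)cc1`. O2 is the atom to watch: it trades C6 and O8 for N4. The drawings carry neither a height nor a sequence, and a careful reader takes neither on trust. Both have to come from the calculation.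

For the energies, unless the sentence names something else, read every energy as electronic energy at B3LYP-D3(BJ)/def2-SVP in the gas phase and every barrier as measured from the complex of the two partners. For the bonds, by bond order is meant the Wiberg bond order in the IAO basis, by charge the IAO charge. How do N4-O2, O2-O8 and O2-C6 stand at a point on the climb? Once 25% of the stretch of the path in which the bonds change lies behind, the electronic energy at B3LYP-D3(BJ)/def2-SVP in the gas phase has come to 13.5 kcal/mol above the complex of the two partners; N4-O2 measures 1.95 Å (bond order 0.31), O2-O8 measures 1.79 Å (0.63), O2-C6 measures 1.40 Å (0.92).

Where, then, does the transition state lie? The transition state is reached at 39% of the stretch of the path in which the bonds change. How high is it? The calculation gives a 16.1 kcal/mol barrier above the complex of the two partners, in electronic energy at B3LYP-D3(BJ)/def2-SVP in the gas phase. Next to it stands a 25.6 kcal/mol barrier above the complex of the two partners, in electronic energy at ωB97M-V/def2-TZVP//B3LYP-D3(BJ)/def2-SVP in the gas phase.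

A height is one thing and the state of the bonds another. How far have the bonds come at that transition state? Judged by how far the bond changes have come at the transition state, 38% on average (under 40% early, over 60% late), the transition state is early; the per cent of the stretch says where it lies on the way, which is another measure. Along the path the bonds change in one stage.

The two bonds that O2 has to lose, O2-O8 and O2-C6, are the ones to press now. Does O2-O8 go ahead of O2-C6, or do the two keep pace? Along the path O2-C6 lags behind O2-O8. Can that lag be put in numbers for O2-O8 and O2-C6? O2-O8 has made half of its change by 35% of the stretch of the path in which the bonds change, and O2-C6 has made half of its change by 59% of that stretch. And N4-O2? N4-O2 has made half of its change by 45% of that stretch.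

What remains of O2-O8 and O2-C6 past the transition state, and what stands at N4-O2? Once 99% of the stretch of the path in which the bonds change lies behind, the electronic energy at B3LYP-D3(BJ)/def2-SVP in the gas phase has come to 25.5 kcal/mol below the complex of the two partners; N4-O2 measures 1.27 Å (bond order 1.24), O2-O8 measures 2.61 Å (0.04), O2-C6 measures 2.20 Å (0.11). The point at 99% of that stretch is not the path's end: its energy stands 7.0 kcal/mol above the minimum at the product end of the path. The step as drawn has a reaction energy that comes to -32.5 kcal/mol between the minima at the two ends of the path, in electronic energy at B3LYP-D3(BJ)/def2-SVP in the gas phase.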